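Which bonds change in this step, and how far does its computed value depend on the level of calculation?

Start with the groups in `C[CH:5](C)[S:3][S@@:7](C)=[O:4]>>C[C:5](C)=[S:3].C[S:7][OH:4]`: C5 carries two methyl groups and H5, S3 is its neighbour, and S7 carries one methyl group and O4. As drawn, from left to right, this step is a syn elimination of a thiosulfinate over five centres, giving a thiocarbonyl compound and a sulfenic acid.

On the left stands one molecule, with an isopropyl group on S3 and, across the sulfur-sulfur bond, a methyl group and a doubly bonded oxygen on S7, whose configuration is drawn as a defined one. On the right stand two molecules. One is the thiocarbonyl compound, which holds C5 and S3. The other is the sulfenic acid, which holds S7 with its methyl group, O4 and H5. H5 passes from C5 to O4: H5-C5 breaks and H5-O4 is the new bond. S3-S7 breaks as well, which parts the molecule in two. C5-S3 rises to a double bond, and S7-O4 drops to a single bond.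

The comparison is of electronic energies in the gas phase; a reaction energy is the difference between the separate, relaxed molecules of the two sides; both levels are run on one set of geometries, from B3LYP-D3(BJ)/def2-SVP. This step's reaction energy reads 11.3 kcal/mol at B3LYP-D3(BJ)/def2-SVP and 19.2 kcal/mol at B3LYP-D3(BJ)/def2-TZVP, a shift of +7.9 kcal/mol. For this class (83 counted steps), the shift has its median at +7.1 kcal/mol; +5.6 kcal/mol to +8.2 kcal/mol holds eight of ten; this step, one of those counted, lies inside that span. For a further step of this class, the class's rule gives its reaction energy at B3LYP-D3(BJ)/def2-TZVP as the one at B3LYP-D3(BJ)/def2-SVP plus 7.1 kcal/mol; the margin is 1.5 kcal/mol (how far the span above reaches from its median); such a margin covers the move from one level to the other and says nothing of the error left at the second. For this step the rule yields 11.3 kcal/mol plus 7.1 kcal/mol, that is 18.4 kcal/mol; the value computed at B3LYP-D3(BJ)/def2-TZVP is 19.2 kcal/mol; 0.8 kcal/mol apart, inside the margin.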